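The bonds to be made and broken are read from the drawn step `[c:6]1c(OC[CH:5]=[CH2:2])nc(S)nc1Cc1cccc2c1cccc2>>n1c(nc2[c:6]([C@@H:5]([CH2:2])CO2)c1Cc1c2c(cccc2)ccc1)S`. C5-C6 forms, no bond breaks, and C2-C5 falls to a single bond. What happens here is a closure of a five-membered ring by an aryl radical at an allyl group. In the reactant, C6 is a carbon of the pyrimidine ring, bears no hydrogen and carries the unpaired electron. One ring neighbour of C6 holds the naphthylmethyl group, and the other holds the oxygen of the allyl ether. C5 is the inner alkene carbon, joined to that oxygen through one methylene group, and C2 is the terminal alkene carbon. The ring carbon opposite C6 holds the sulfur group. In the product, C5 is a member of the new ring and is bonded to C6, while C2 is a methylene group attached to C5 and carries the unpaired electron. Two questions concern the transition state. How far apart are C5 and C6 there, and how long is C2-C5 compared with the same bond in the reactant and the product? The reacting carbons stand at C5-C6 at 2.29 Å at the saddle, next to C2-C5 at 1.35 Å in the transition structure. The alkene carbons appear as C2-C5 at 1.32 Å at the start of the path and as C2-C5 at 1.49 Å at the end of the path. The closed ring has C5-C6 of length 1.51 Å at the path's end. What is the barrier, and where does the step finish? A neural network potential named OrbMol v2 yielded both geometries and energies. For the energetics, barriers count from the reactant-side minimum, in gas-phase electronic energy. The computation finds a barrier of 3.1 kcal/mol. For the whole step there is a -32.9 kcal/mol reaction energy between the path's two minima. The path started from a single starting conformer. The potential imitates ωB97M-V/def2-TZVPD.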